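`CC(=O)[C:2]#[N+:9][O-:6].C[C:4](c1c(F)c(F)c(F)c(F)c1F)=[O:8]`

The question: what does "the barrier" of this step mean, given that one saddle point can be quoted as several different numbers?

Five atoms, C2, N9, O6, C4 and O8, make up the ring in which the bonds change in `CC(=O)[C:2]#[N+:9][O-:6].C[C:4](c1c(F)c(F)c(F)c(F)c1F)=[O:8]>>CC(=O)[C:2]1=[N:9][O:6][C@:4](C)(c2c(F)c(F)c(F)c(F)c2F)[O:8]1`. As drawn, from left to right, this step is a 1,3-dipolar cycloaddition of a nitrile oxide to a carbonyl group. Read from the structures, C2 carries the acetyl group, C4 carries a methyl group and a pentafluorophenyl ring, and the carbonyl oxygen O8 ends up bonded to both C2 and C4. Two bonds form, C2-O8 and O6-C4, while C2-N9 drops from a triple to a double bond and O8-C4 drops to a single bond.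

The saddle point on this path is one structure. How high does it lie? In which kind of energy, and from which zero?

As a convention, unless the sentence names something else, read every energy as electronic energy at ωB97M-V/def2-TZVP on geometries from B3LYP-D3(BJ)/def2-SVP in the gas phase and every barrier as measured from the separated molecules. On that footing, the step has a barrier that comes to 10.6 kcal/mol above the separated molecules, in electronic energy at ωB97M-V/def2-TZVP//B3LYP-D3(BJ)/def2-SVP in the gas phase. The other kinds of energy now come one by one.

Zero-point energy is the vibrational energy that a molecule keeps even in its lowest vibrational state. With that term included, the step shows a barrier that comes to 11.3 kcal/mol above the separated molecules, in electronic energy with zero-point energy at ωB97M-V/def2-TZVP//B3LYP-D3(BJ)/def2-SVP in the gas phase. Enthalpy is the next kind, and there the step shows a barrier that comes to 10.7 kcal/mol above the separated molecules, in enthalpy at ωB97M-V/def2-TZVP//B3LYP-D3(BJ)/def2-SVP in the gas phase. Free energy is the kind after that, and the calculation gives a barrier that comes to 25.3 kcal/mol above the separated molecules, in free energy (harmonic, 1 atm) at ωB97M-V/def2-TZVP//B3LYP-D3(BJ)/def2-SVP in the gas phase. The low modes can be treated in another way, and then the step carries a barrier that comes to 26.0 kcal/mol above the separated molecules, in free energy (low modes after Grimme, 1 atm) at ωB97M-V/def2-TZVP//B3LYP-D3(BJ)/def2-SVP in the gas phase. One setting remains, the standard state. For the harmonic treatment the new state brings a barrier that comes to 23.4 kcal/mol above the separated molecules, in free energy (harmonic, 1 M) at ωB97M-V/def2-TZVP//B3LYP-D3(BJ)/def2-SVP in the gas phase. For the treatment of low modes it brings a barrier that comes to 24.1 kcal/mol above the separated molecules, in free energy (low modes after Grimme, 1 M) at ωB97M-V/def2-TZVP//B3LYP-D3(BJ)/def2-SVP in the gas phase.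

That leaves the starting point of the count. Where does the zero lie, at the two molecules apart or at the complex that they form? All figures so far belong to the separated molecules. Counted from the complex, the electronic energy gives a barrier that comes to 19.8 kcal/mol above the complex of the two partners, in electronic energy at ωB97M-V/def2-TZVP//B3LYP-D3(BJ)/def2-SVP in the gas phase. The same zero in free energy brings a barrier that comes to 22.4 kcal/mol above the complex of the two partners, in free energy (harmonic, 1 M) at ωB97M-V/def2-TZVP//B3LYP-D3(BJ)/def2-SVP in the gas phase.

The distance between the two zeros has a figure of its own too. Counted from the complex of the two partners the barrier in electronic energy at B3LYP-D3(BJ)/def2-SVP in the gas phase is 11.2 kcal/mol higher than counted from the separated molecules. The depth of the complex is no sharp number here: in a double-zeta basis close partners borrow each other's basis functions, and that lowers both the complex and the transition state by a few kcal/mol against the separated molecules.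

Where does the step lead? The path ends with a reaction energy of -16.8 kcal/mol between the minima at the two ends of the path, in electronic energy at B3LYP-D3(BJ)/def2-SVP in the gas phase. The step has a reaction energy of -26.6 kcal/mol between the minima at the two ends of the path, in electronic energy at ωB97M-V/def2-TZVP//B3LYP-D3(BJ)/def2-SVP in the gas phase.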